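Notes on this step: `COC(=O)[N:7]=[N+:9]=[N-:5].C1COC(C[C:2]#[CH:8])O1>>COC(=O)[n:7]1[n:9][n:5][c:2](CC2OCCO2)[cH:8]1`.

The forecaster reasoned that the ester group on N7 would pull electron density out of the azide and make it the electrophilic partner. The step drawn here, read from left to right, is a 1,3-dipolar cycloaddition of an azide to an alkyne. Partner A is `COC(=O)[N:7]=[N+:9]=[N-:5]`, which bears N5, N7 and N9, and partner B is `[CH:8]#[C:2]CC1OCCO1`, which bears C2 and C8.

Reading the labels: N7 carries the ester group, N9 is the middle nitrogen, and N5 is the free end of the azide. C8 is the alkyne carbon with the hydrogen, and C2 carries the methylene chain that ends in the ring with two oxygens. Two bonds form, N7-C8 and N5-C2. The product holds a five-membered ring of three nitrogens and two carbons.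

The forecaster mistakenly expected the acceptor orbital of the azide to have its largest lobe on N7, though in an azide that orbital is larger on the free end, N5. It expected the donor orbital of the alkyne to be largest on C8. The forecaster reasoned that N7-C8 should then be the tighter of the two forming bonds at the transition state. It judged that N5-C2 should stay looser, with the alkyl chain on C2 in the way.

For the barrier, the azide would have to bend and both partners would have to lose triple-bond character before the new ring could pay anything back. The forecaster expected the ester group to bring the climb down against an alkyl azide, and it mistakenly expected the start from the preformed complex to trim it a little further, though counting from a bound complex raises an enthalpy barrier. The forecaster judged the forming bonds to be still stretched against the product and the reaction to be strongly exothermic, and it concluded that the transition state should be central, neither early nor late.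

Now the computed saddle point. It carries a single imaginary frequency of 347i cm-1, and the path runs in one stage.

Start at the ester end of the azide. The optimised structure has N7-C8 at 2.21 Å at the transition state, and the forecast of 2.17 Å for N7-C8 is 0.04 Å shorter than the calculated value and counts as a hit. At the free end of the azide stands N5-C2 at 2.17 Å, and the forecast of 2.28 Å for N5-C2 is 0.11 Å longer than the calculated value and counts as a hit. N7-C8 at the transition state, 2.21 Å, is longer than N5-C2, 2.17 Å. For scale, the ring at the close of the path has N7-C8 at 1.37 Å at the product end of the path and N5-C2 at 1.38 Å.

How far have these bonds come? For that question, the bond orders are of Wiberg's kind, in the IAO basis and the charges are IAO charges, at B3LYP-D3(BJ)/def2-SVP. The saddle point has an N7-C8 bond order of 0.26 at the transition state and an N5-C2 bond order of 0.30. N7-C8 has made 22% of its change in bond order, and N5-C2 has made 23% of its change in bond order. On average the two forming bonds stand at 23% of their change in bond order. The blind forecast that the transition state would be central does not hold: this is an early transition state. N5-C2 and N7-C8 are about equally far along at the transition state. Then the mode itself: of the stretching of the two forming bonds in the imaginary mode, N5-C2 makes up 70%. Inside the two partners the calculation has an N9-N5 bond order of 2.17 at the transition state and a C8-C2 bond order of 2.53.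

Now the energy. The level is ωB97M-V/def2-TZVP//B3LYP-D3(BJ)/def2-SVP in the gas phase, the energies are given in enthalpy and a barrier is counted from the complex of the two partners, unless something else is named.

What does reaching the saddle point cost each partner? The electronic distortion energy of partner A at B3LYP-D3(BJ)/def2-SVP in the gas phase, 20.3 kcal/mol, is larger than that of partner B, 7.5 kcal/mol. Set against these stands an electronic interaction energy of -13.5 kcal/mol between the two distorted partners at the transition state at B3LYP-D3(BJ)/def2-SVP in the gas phase. Across the whole path the calculation has a -58.6 kcal/mol reaction energy at ωB97M-V/def2-TZVP//B3LYP-D3(BJ)/def2-SVP in the gas phase, in enthalpy, between the minima at the two ends of the path. Seen from the separated molecules, the climb comes out as a barrier of 14.4 kcal/mol at B3LYP-D3(BJ)/def2-SVP in the gas phase, in electronic energy, above the separated molecules. Counted from the complex, the step costs a barrier of 26.4 kcal/mol at ωB97M-V/def2-TZVP//B3LYP-D3(BJ)/def2-SVP in the gas phase, in enthalpy, above the complex of the two partners. The blind forecast of 22.0 kcal/mol for the barrier in enthalpy above the complex of the two partners at ωB97M-V/def2-TZVP//B3LYP-D3(BJ)/def2-SVP in the gas phase lies 4.4 kcal/mol under the calculated value.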